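Start with what hangs on the reacting atoms in `C[C:1]#[N+:7][CH2-:8].CCC(=O)/[CH:2]=[CH:9]/C>>CCC(=O)[C@@H:2]1[C:1](C)=[N:7][CH2:8][C@H:9]1C`. On the small partner, C1 carries a methyl group and a triple bond to N7, which bears a formal positive charge. C8 is a methylene end with a formal negative charge. On the alkene, C2 carries the ketone, an ethyl ketone, and C9 carries a methyl group. As drawn, from left to right, this step is a 1,3-dipolar cycloaddition of a nitrile ylide to an alkene. The new bonds are C1-C2 and C8-C9, and C2-C9 drops to a single bond. The product as drawn has a five-membered ring with one nitrogen in it and a carbon-nitrogen double bond. The transition state here is the one with the ketone's carbonyl group s-trans to the reacting C2-C9 double bond.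

The forecaster reasoned that the negative charge on C8 would make that end reach for an electrophilic C9. It expected C1 to close onto C2 next to the carbonyl. The forecaster judged the dipole and the alkene well matched, so it expected a low barrier. It expected the methyl groups on C9 and C1 and the acyl group on C2 to raise that barrier slightly. The forecaster expected a strongly negative reaction energy. It reasoned that a reactive dipole would be used up in return for new sigma bonds. It thought the lost conjugation between alkene and ketone would cost a little, and it judged the net gain to be large.

Now for the numbers. What follows is electronic energy at ωB97M-V/def2-TZVP on geometries from B3LYP-D3(BJ)/def2-SVP in the gas phase, with each barrier counted from the separated molecules, wherever nothing else is named. The step shows a barrier of 1.6 kcal/mol at ωB97M-V/def2-TZVP//B3LYP-D3(BJ)/def2-SVP in the gas phase, in electronic energy, above the separated molecules. For the climb, the blind forecast of 7.0 kcal/mol for the barrier in electronic energy above the separated molecules at ωB97M-V/def2-TZVP//B3LYP-D3(BJ)/def2-SVP in the gas phase turned out 5.4 kcal/mol too high. The same saddle point also carries a barrier of 5.8 kcal/mol at ωB97M-V/def2-TZVP//B3LYP-D3(BJ)/def2-SVP in the gas phase, in electronic energy, above the complex of the two partners.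

A chemist planning a reaction wants more than the bare electronic number, so take the kinds of energy one at a time. Next in line comes a barrier of 2.9 kcal/mol at ωB97M-V/def2-TZVP//B3LYP-D3(BJ)/def2-SVP in the gas phase, in electronic energy with zero-point energy, above the separated molecules. Enthalpy brings a barrier of 2.3 kcal/mol at ωB97M-V/def2-TZVP//B3LYP-D3(BJ)/def2-SVP in the gas phase, in enthalpy, above the separated molecules. Going from electronic energy to enthalpy at B3LYP-D3(BJ)/def2-SVP in the gas phase moves the barrier, counted from the separated molecules, by 0.7 kcal/mol: the two values count as about the same.

The quantity that goes into a rate is the gap between the saddle point and the starting state, with the thermal terms counted in. Going from electronic energy to free energy (harmonic, 1 atm) at B3LYP-D3(BJ)/def2-SVP in the gas phase raises the barrier, counted from the separated molecules, by 13.8 kcal/mol. That step gives a barrier of 15.4 kcal/mol at ωB97M-V/def2-TZVP//B3LYP-D3(BJ)/def2-SVP in the gas phase, in free energy (harmonic, 1 atm), above the separated molecules. The treatment of the low modes brings a barrier of 15.9 kcal/mol at ωB97M-V/def2-TZVP//B3LYP-D3(BJ)/def2-SVP in the gas phase, in free energy (low modes after Grimme, 1 atm), above the separated molecules. The change of standard state then gives a barrier of 13.5 kcal/mol at ωB97M-V/def2-TZVP//B3LYP-D3(BJ)/def2-SVP in the gas phase, in free energy (harmonic, 1 M), above the separated molecules. With both changes in place, the step shows a barrier of 14.0 kcal/mol at ωB97M-V/def2-TZVP//B3LYP-D3(BJ)/def2-SVP in the gas phase, in free energy (low modes after Grimme, 1 M), above the separated molecules.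

Now to where the step leads. The geometry method gives a -61.1 kcal/mol reaction energy at B3LYP-D3(BJ)/def2-SVP in the gas phase, in electronic energy, between the minima at the two ends of the path. The path shows a -70.8 kcal/mol reaction energy at ωB97M-V/def2-TZVP//B3LYP-D3(BJ)/def2-SVP in the gas phase, in electronic energy, between the minima at the two ends of the path. The step has a -75.1 kcal/mol reaction energy at ωB97M-V/def2-TZVP//B3LYP-D3(BJ)/def2-SVP in the gas phase, in electronic energy, between the separate, relaxed molecules of the two sides. The blind forecast of -56.0 kcal/mol for the reaction energy in electronic energy between the separate, relaxed molecules of the two sides at ωB97M-V/def2-TZVP//B3LYP-D3(BJ)/def2-SVP in the gas phase turned out 19.1 kcal/mol too high.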